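`C[C:1](O)=[O:9].N[C:2](N)=[NH:7]`

Which of the bonds C1-N7, O9-C2, C1-O9 and C2-N7 have to be made, and which have to be reduced to single bonds, in `C[C:1](O)=[O:9].N[C:2](N)=[NH:7]>>C[C@:1]1(O)[O:9][C:2](N)(N)[NH:7]1`?

This step is classed by the bonds that change in it: a carbon-nitrogen bond forms, a carbon-oxygen bond forms, a carbon-nitrogen double bond becomes a single bond and a carbon-oxygen double bond becomes a single bond; the other members are steps that start from two molecules, taken from a public data set and computed anew, that share this pattern. In the steps of one class the same bonds change and the same ones share an atom; the members have at most 9 non-hydrogen atoms.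

What are the two molecules? The first is acetic acid, `C[C:1](=[O:9])O`: C1 is its carboxyl carbon, bearing a methyl group, a hydroxyl group and the double-bonded O9. The second is guanidine, `[NH:7]=[C:2](N)N`: C2 is its central carbon, bearing two amino groups and the double-bonded N7, which carries one hydrogen.

Which atoms pair up? C1-N7 forms between the carboxyl carbon and the imine nitrogen. O9-C2 forms between the carbonyl oxygen and the central carbon of guanidine. In the same step C1-O9 drops to a single bond, and C2-N7 drops to a single bond.

What shape do the reacting atoms take at the saddle point? They form a ring of four atoms.

What is new in the product? `C[C@@:1]1(O)[NH:7][C:2](N)(N)[O:9]1` holds a four-membered ring of two carbons, one oxygen and one nitrogen. C1 now bears its methyl and hydroxyl groups beside O9 and N7, and C2 bears its two amino groups beside the same two ring atoms.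

On geometries from B3LYP-D3(BJ)/def2-SVP throughout: electronic energies in the gas phase, with barriers from the separated molecules. This step's barrier reads 32.3 kcal/mol at M06-2X/def2-TZVP and 30.3 kcal/mol at ωB97M-V/def2-TZVP, a move by -2.0 kcal/mol. Of its class 88 steps are computed alike: for them that move has a median of -1.5 kcal/mol, and eight of ten lie between -2.3 kcal/mol and -0.9 kcal/mol: this step lies inside that span. For a next step of this class computed alike, add the class's median to its barrier at M06-2X/def2-TZVP and allow 0.8 kcal/mol either way for the barrier at ωB97M-V/def2-TZVP: in the class itself that held for eight of ten or more of the steps. Left as it stands, this step's 32.3 kcal/mol at M06-2X/def2-TZVP lies 2.0 kcal/mol from its barrier at ωB97M-V/def2-TZVP; with the median added the sum reads 30.8 kcal/mol and misses by 0.5 kcal/mol: within the allowance. The 88 steps counted include this step.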